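One atom is all that differs. The diene `[CH2:6]=[CH:2][CH:7]=[CH2:3]` has a hydrogen on C3, and the diene `C=C/C=C/Br` has a bromine there, with the same aldehyde `O=CCc1cccnc1` as partner in both reactions. Drawn with its labels, the bromo reaction is `Br/[CH:3]=[CH:7]/[CH:2]=[CH2:6].c1cncc(C[CH:8]=[O:9])c1>>Br[C@@H:3]1[CH:7]=[CH:2][CH2:6][C@@H:8](Cc2cccnc2)[O:9]1`.

Two new bonds are drawn: C6-C8 forms between the diene end C6 and the carbonyl carbon, and C3-O9 forms between the other diene end C3 and the carbonyl oxygen. The product has a ring of six atoms, with the oxygen in it. The varied group stands directly on C3, an atom that gains a new bond. What does a bromine on that atom do to the barrier? Does it touch the bond forming at C3, the bond at the other end, or neither?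

The barrier comes next. The level is ωB97M-V/def2-TZVP//B3LYP-D3(BJ)/def2-SVP in the gas phase, the energies are given in electronic energy and a barrier is counted from the separated molecules, unless something else is named. The members are compared by their exo transition states, and the endo ones are left out. From the hydrogen member to the bromo member the barrier in electronic energy above the separated molecules at ωB97M-V/def2-TZVP//B3LYP-D3(BJ)/def2-SVP in the gas phase goes down by 1.5 kcal/mol, from 24.5 kcal/mol to 23.0 kcal/mol.

How far has each new bond come at the transition state of each member? By bond order is meant the Wiberg bond order in the IAO basis, by charge the IAO charge, at B3LYP-D3(BJ)/def2-SVP. The bromine stands on C3. The bond to take up then is C3-O9, and there the share of its change in bond order that C3-O9 has made at the transition state of the hydrogen member, 36%, is larger than that at the transition state of the bromo member, 30%.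

Which of the two new bonds has come further within the bromo member? At the transition state of the bromo member, C3-O9 is less advanced than C6-C8.

What of the atoms at a distance from the bromine, and of C6-C8? The two members are about the same in the share of its change in bond order that C6-C8 has made, the charge on C6, the charge on C8 and the charge on O9, all at the transition state.

Back at C3 itself, what charge does the carbon carry at the saddle point? The charge on C3 at the transition state of the hydrogen member, -0.12 e, is more negative than that at the transition state of the bromo member, -0.07 e.

Where along the path does the saddle point stand? The transition state is central in both members.

And where does each reaction end, once the ring has closed? The reaction energy in electronic energy between the separate, relaxed molecules of the two sides at ωB97M-V/def2-TZVP//B3LYP-D3(BJ)/def2-SVP in the gas phase for the hydrogen member, -28.8 kcal/mol, is higher than that for the bromo member, -34.8 kcal/mol.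

One question remains: what do the two barriers come to at the level used for the geometries? The calculation arrives at a barrier of 18.6 kcal/mol in electronic energy above the separated molecules at B3LYP-D3(BJ)/def2-SVP in the gas phase for the hydrogen member. Beside it stands a barrier of 17.6 kcal/mol in electronic energy above the separated molecules at B3LYP-D3(BJ)/def2-SVP in the gas phase for the bromo member.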